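`CCO[C@H:1](C)[CH2:9][O:8][CH:7]=[O:2]>>CCO[C:1](C)=[CH2:9].[O:8]=[CH:7][OH:2]`

`COC[C@@H:1](C)[CH2:9][O:8][CH:7]=[O:2]>>COC[C:1](C)=[CH2:9].[O:8]=[CH:7][OH:2]`

Read from left to right, both reactions drawn here are of one class: each is an ester pyrolysis (syn elimination of an acid from a carboxylic or carbonic ester).

Both reactions keep the same reacting core: a formate ester whose oxygen O8 sits on the methylene carbon C9, with C9 joined to C1, and C1 carrying a methyl group and the hydrogen H1. In both, the carbonyl oxygen O2 takes H1 from C1, and H1, C1, C9, O8, C7 and O2 form a ring of six atoms at the transition state. H1-O2 forms, while C1-H1 and C9-O8 break. C1-C9 rises to a double bond, O8-C7 rises to a double bond, and C7-O2 drops to a single bond. The one group that is changed sits directly on C1, an atom that loses its bond to hydrogen: the ethoxy member has the ethoxy group there, joined through its oxygen, and the methoxymethyl member has the methoxymethyl group, joined through its methylene carbon. Each member gives formic acid and an alkene with that group and the methyl group on C1.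

The zero of both barriers is the reactant at its lowest located minimum; the barriers are given at B3LYP-D3(BJ)/def2-SVP, in the gas phase, all of them; both kinds of energy are computed on one set of geometries, optimised at B3LYP-D3(BJ)/def2-SVP, with the harmonic frequencies from there; two barriers that lie 1.0 kcal/mol or less apart count as too close to call; for the free energies every molecule counts as an ideal gas at 1 atm and 298.15 K.

In electronic energy one finds a barrier of 54.3 kcal/mol for the ethoxy member and of 50.4 kcal/mol for the methoxymethyl member: the two lie 3.9 kcal/mol apart, and the methoxymethyl member has the lower barrier.

For the ethoxy member the barrier in free energy is 49.7 kcal/mol, for the methoxymethyl member it is 44.6 kcal/mol: the methoxymethyl member has the lower barrier, by 5.1 kcal/mol.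

The ethoxy member's barrier moves by -4.6 kcal/mol from electronic energy to free energy, the methoxymethyl member's by -5.8 kcal/mol; the gap, the methoxymethyl member's barrier less the ethoxy member's, goes from -3.9 kcal/mol to -5.1 kcal/mol: a move of 1.2 kcal/mol.

With 157 pairs of 169 reactions of this class counted, by size, the median move is 4.9 kcal/mol for a barrier and 0.4 kcal/mol for a gap, and eight gaps of ten move by 1.1 kcal/mol or less; among the 105 pairs with a called gap in electronic energy the order is the same in free energy for 98, the other way round for none and too close to call for 7; the count takes in this pair too.

With a further pair of the class in view, the gap in electronic energy stands for the gap in free energy, give or take 1.1 kcal/mol in eight cases of ten; the barriers themselves move at least twice as far: 4.9 kcal/mol in the median against 0.4 kcal/mol; the 1.1 kcal/mol comes from the spread of the gaps' moves and says nothing of the error of the harmonic treatment.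

The gap of this pair moves by 1.2 kcal/mol, which lies beyond the 1.1 kcal/mol that covers eight cases of ten; the order of the two holds, with the methoxymethyl member the lower in electronic energy as in free energy.

How often such an estimate holds was counted on some computed cases of the class; for further cases it may hold less often.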